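When people quote the barrier for opening this sulfur ring, which number do they mean?

Look at the drawing: `Fc1ccccc1[C:1]1=[CH:9][CH:3]=[CH:5][CH2:6][S:2]1>>Fc1ccccc1[C:1](/[CH:9]=[CH:3]\[CH:5]=[CH2:6])=[S:2]`. The fluorophenyl group sits on C1, and C1 is bonded to S2 and C9. S2 has the methylene carbon C6 as its other neighbour. The ring of the reactant has six atoms, one of them sulfur. Reading across the arrow, S2-C6 breaks. S2-C1, C6-C5 and C3-C9 each rise to a double bond, while C5-C3 and C9-C1 drop to single bonds. The step drawn here, read from left to right, is a six-electron ring opening of a 2H-thiopyran, in which the bond from sulfur to the saturated ring carbon breaks, to an open-chain thiocarbonyl compound with a cis middle double bond.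

What would someone working from the structures alone reason? From the structures one would expect the closed ring to be the favoured form. The forecaster reasoned that the thiocarbonyl pi bond should be weak because sulfur and carbon should overlap poorly. It judged that the fluorophenyl group and the cis tail would help the open form and that neither would offset the loss. The opening should therefore be uphill. The forecaster argued that sulfur in place of oxygen would raise the barrier because the closed form would be stabilized. It expected the uphill reaction energy to come on top of that.

Now we need a convention for the numbers: unless the sentence names something else, read every energy as electronic energy at ωB97M-V/def2-TZVP on geometries from B3LYP-D3(BJ)/def2-SVP in the gas phase and every barrier as measured from the reactant at its lowest located minimum. On that footing, the calculation gives a barrier of 33.5 kcal/mol at ωB97M-V/def2-TZVP//B3LYP-D3(BJ)/def2-SVP in the gas phase, in electronic energy, above the reactant at its lowest located minimum. On the height of this climb, the blind forecast of 32.0 kcal/mol for the barrier in electronic energy above the reactant at its lowest located minimum at ωB97M-V/def2-TZVP//B3LYP-D3(BJ)/def2-SVP in the gas phase lies 1.5 kcal/mol under the calculated value and counts as a hit.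

That is the bare electronic energy, so let us move through the other kinds one at a time. Zero-point energy is the vibrational energy that a molecule retains even in its lowest vibrational state. Including it, we have a barrier of 32.1 kcal/mol at ωB97M-V/def2-TZVP//B3LYP-D3(BJ)/def2-SVP in the gas phase, in electronic energy with zero-point energy, above the reactant at its lowest located minimum. The next kind brings a barrier of 32.2 kcal/mol at ωB97M-V/def2-TZVP//B3LYP-D3(BJ)/def2-SVP in the gas phase, in enthalpy, above the reactant at its lowest located minimum. Then comes a barrier of 31.9 kcal/mol at ωB97M-V/def2-TZVP//B3LYP-D3(BJ)/def2-SVP in the gas phase, in free energy (harmonic, 1 atm), above the reactant at its lowest located minimum. Treating the low modes differently yields a barrier of 32.0 kcal/mol at ωB97M-V/def2-TZVP//B3LYP-D3(BJ)/def2-SVP in the gas phase, in free energy (low modes after Grimme, 1 atm), above the reactant at its lowest located minimum. Changing the standard state gives a barrier of 31.9 kcal/mol at ωB97M-V/def2-TZVP//B3LYP-D3(BJ)/def2-SVP in the gas phase, in free energy (harmonic, 1 M), above the reactant at its lowest located minimum, and with the low modes treated as before it gives a barrier of 32.0 kcal/mol at ωB97M-V/def2-TZVP//B3LYP-D3(BJ)/def2-SVP in the gas phase, in free energy (low modes after Grimme, 1 M), above the reactant at its lowest located minimum.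

Now keep the structures fixed and change the method instead. One set of structures, the saddle point and the minima on both sides as optimised at B3LYP-D3(BJ)/def2-SVP, gives a barrier in electronic energy above the reactant at its lowest located minimum in the gas phase of 26.6 kcal/mol at B3LYP-D3(BJ)/def2-SVP, 26.1 kcal/mol at B3LYP/6-31G(d), 26.7 kcal/mol at B3LYP-D3(BJ)/def2-TZVP, 32.2 kcal/mol at M06-2X/6-31G(d) and 33.5 kcal/mol at ωB97M-V/def2-TZVP. Set against the level of the geometries, in electronic energy in the gas phase, the change from B3LYP-D3(BJ)/def2-SVP to M06-2X/6-31G(d)//B3LYP-D3(BJ)/def2-SVP raises the barrier, counted from the reactant at its lowest located minimum, by 5.6 kcal/mol. In the same comparison, in electronic energy in the gas phase, the change from B3LYP-D3(BJ)/def2-SVP to B3LYP/6-31G(d)//B3LYP-D3(BJ)/def2-SVP moves the barrier, counted from the reactant at its lowest located minimum, by 0.5 kcal/mol: the two values count as about the same. Alongside these stands one further pairing: in electronic energy in the gas phase, the change from B3LYP-D3(BJ)/def2-SVP to B3LYP-D3(BJ)/def2-TZVP//B3LYP-D3(BJ)/def2-SVP moves the barrier, counted from the reactant at its lowest located minimum, by 0.1 kcal/mol: the two values count as about the same.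

The medium is the last thing to vary. At B3LYP-D3(BJ)/def2-SVP, in electronic energy, a conductor-like polarizable continuum model of acetonitrile in place of the gas phase moves the barrier, counted from the reactant at its lowest located minimum, by 0.4 kcal/mol: the two values count as about the same, and at B3LYP-D3(BJ)/def2-SVP, in electronic energy, the SMD (solvation model based on density) continuum model of acetonitrile in place of the gas phase moves the barrier, counted from the reactant at its lowest located minimum, by 0.2 kcal/mol: the two values count as about the same. For the second solvent, at B3LYP-D3(BJ)/def2-SVP, in electronic energy, a conductor-like polarizable continuum model of toluene in place of the gas phase moves the barrier, counted from the reactant at its lowest located minimum, by 0.2 kcal/mol: the two values count as about the same, and at B3LYP-D3(BJ)/def2-SVP, in electronic energy, the SMD (solvation model based on density) continuum model of toluene in place of the gas phase moves the barrier, counted from the reactant at its lowest located minimum, by 0.1 kcal/mol: the two values count as about the same.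

Finally, where does the step lead? The path ends with a reaction energy of 26.6 kcal/mol at ωB97M-V/def2-TZVP//B3LYP-D3(BJ)/def2-SVP in the gas phase, in electronic energy, between the minima at the two ends of the path. Its geometry level assigns a reaction energy of 21.5 kcal/mol at B3LYP-D3(BJ)/def2-SVP in the gas phase, in electronic energy, between the minima at the two ends of the path. The step also has a reaction energy of 20.9 kcal/mol at ωB97M-V/def2-TZVP//B3LYP-D3(BJ)/def2-SVP in the gas phase, in electronic energy, between the reactant and the product, each at its lowest located minimum. The blind forecast of 12.0 kcal/mol for the reaction energy in electronic energy between the reactant and the product, each at its lowest located minimum at ωB97M-V/def2-TZVP//B3LYP-D3(BJ)/def2-SVP in the gas phase lies 8.9 kcal/mol under the calculated value.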